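The reactant `CO[C:8]1=[C:9](C)[C@@H:1]2[CH:2]=[C:7](C)[C@H:11]1[O:6][C:3]2=O` is a bicyclic lactone built on a six-membered carbon ring. A methoxy group stands on C8 and a methyl group on C9, the two ends of one ring double bond, and a second methyl group stands on C7, which shares the other ring double bond with C2. C1 and C11 each carry one hydrogen and are the two bridgeheads. Between them runs a two-atom lactone bridge: the carbonyl carbon C3 is bonded to C1, and the ring oxygen O6 is bonded to C11. C1 thus has the methyl-bearing C9 as a ring neighbour, while C11 has the methoxy-bearing C8 and the methyl-bearing C7. The step as drawn is `CO[C:8]1=[C:9](C)[C@@H:1]2[CH:2]=[C:7](C)[C@H:11]1[O:6][C:3]2=O>>CO[c:8]1[cH:11][c:7](C)[cH:2][cH:1][c:9]1C.O=[C:3]=[O:6]`.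

Reading the two sides against each other shows what has to change. The bridge is absent from the six-carbon ring of the arene `CO[c:8]1[cH:11][c:7](C)[cH:2][cH:1][c:9]1C`, so C1-C3 and C11-O6 break, and no bond forms. The bridge leaves as carbon dioxide, `O=[C:3]=[O:6]`: C3 keeps its carbonyl oxygen, and O6-C3 rises to a double bond. All six ring carbons stay in one ring, and each bridgehead ends bonded to two ring carbons and one hydrogen. The methyl groups stay on C9 and C7, and the methoxy group stays on C8. The four ring bonds at the bridgeheads, single as drawn, gain double-bond character, and the two drawn ring double bonds become bonds of the arene ring. How high does the path stand between these structures?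

Each number in a solvent rests on single points at the gas-phase geometries, in electronic energy at B3LYP-D3(BJ)/def2-SVP, and is set against the gas phase; the barrier is counted from the minimum at the reactant end of the path; up to 0.5 kcal/mol counts as about the same. The calculation gives this step a barrier of 15.6 kcal/mol in the gas phase. Each of the two bonds that break ends at a bridgehead, C1-C3 at C1 and C11-O6 at C11. In the conductor-like model acetonitrile lowers the barrier by 2.1 kcal/mol and toluene lowers it by 1.1 kcal/mol. In SMD acetonitrile lowers the barrier by 1.9 kcal/mol and toluene lowers it by 0.9 kcal/mol. For each solvent the two continuum models, the conductor-like one and SMD, give barriers within 0.5 kcal/mol of each other. C3 and O6 leave the ring in one molecule of carbon dioxide. Charges are IAO charges. The labelled atoms are the six ring carbons C1, C2, C7, C8, C9 and C11 and the bridge atoms C3 and O6; at them C1-C3 and C11-O6 break, C1-C2, C1-C9, C7-C11 and C11-C8 gain double-bond character, O6-C3 rises to a double bond, and C2-C7 and C9-C8 become bonds of the arene ring. The labelled atoms bear about as much charge, whatever its sign, at the transition state as at the reactant end of the path. In every 100 steps computed alike whose labelled atoms bear about as much charge, signs aside, at the transition state, acetonitrile in the conductor-like model lowers the barrier in 47, raises it in 18 and leaves it about the same in 35: this step belongs to the 47 with the lower barrier; in SMD acetonitrile lowers this step's barrier.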